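Question: in the reaction `[CH:9]#[N+:6][NH-:2].C[Si](C)(C)O[CH:5]=[CH2:3]>>C[Si](C)(C)O[C@@H:5]1[NH:2][N:6]=[CH:9][CH2:3]1`, which bonds change at the saddle point, and how high is the barrier?

The ring in which the bonds change has five atoms at the transition state: C9, N6 and N2 come from `[CH:9]#[N+:6][NH-:2]`, and C5 and C3 come from `[CH2:3]=[CH:5]O[Si](C)(C)C`. The nitrogen partner is a chain of three heavy atoms. C9 is the terminal carbon and carries one hydrogen. It is joined by a triple bond to N6, which bears a formal positive charge, and N6 is joined by a single bond to N2, which bears a formal negative charge and one hydrogen. The other partner has a carbon-carbon double bond between C5 and C3. C5 carries one hydrogen and the trimethylsilyloxy group, and C3 is a methylene end.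

The two ends of the chain, C9 and N2, meet the two ends of the double bond, C3 and C5. As drawn, C9 pairs with the methylene end C3, and N2 pairs with the oxygen-bearing C5. So C9-C3 forms and N2-C5 forms, and these are the two new bonds of the step. C3-C5 drops to a single bond, and C9-N6 drops to a double bond. N6-N2 is drawn as a single bond on both sides. Both formal charges are gone in the product `C[Si](C)(C)O[C@H:5]1[CH2:3][CH:9]=[N:6][NH:2]1`, which as drawn is a ring of five atoms. In that ring N2 carries its hydrogen, C3 is a methylene group joined to C5 and C9, and C5 is a stereocentre bearing the trimethylsilyloxy group.

Each number in a solvent rests on single points at the gas-phase geometries, in electronic energy at B3LYP-D3(BJ)/def2-SVP, and is set against the gas phase; the barrier is counted from the complex of the two partners; up to 0.5 kcal/mol counts as about the same. The calculation gives this step a barrier of 11.3 kcal/mol in the gas phase. In acetonitrile the conductor-like model raises the barrier by 0.6 kcal/mol and SMD lowers it by 0.1 kcal/mol: the second counts as about the same as in the gas phase. C9 keeps its one hydrogen through the step. In toluene the conductor-like model raises the barrier by 0.3 kcal/mol and SMD lowers it by 0.3 kcal/mol: both count as about the same as in the gas phase. Between the two solvents in the conductor-like model the barrier differs by 0.3 kcal/mol, which counts as about the same. By charge is meant the IAO charge. The labelled atoms are C9, N6 and N2 of the chain and C5 and C3 of the carbon-carbon double bond as drawn; at them C9-C3 and N2-C5 form, C9-N6 drops to a double bond, and C3-C5 drops to a single bond. At the transition state the labelled atoms bear 0.19 e less charge, signs aside, than at the reactant end of the path. Of every 100 steps computed alike whose labelled atoms bear over 0.10 e less charge, signs aside, at the transition state, acetonitrile in the conductor-like model lowers the barrier in 31, leaves it about the same in 37 and raises it in 32: this step is one of the 32 with the higher barrier; in SMD acetonitrile leaves this step's barrier about the same.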